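Look at the two structures with me, with nothing else at hand. The forecaster thought at once of a three-atom unit adding across an alkene so that a ring would close. Before we follow that thought, let us fix the names: partner A is `[CH:6]#[N+:1][NH-:8]`, which bears N1, C6 and N8, and partner B is `[CH2:2]=[CH:7]C(=O)OC(C)(C)C`, which bears C2 and C7. The whole change reads `[CH:6]#[N+:1][NH-:8].CC(C)(C)OC(=O)[CH:7]=[CH2:2]>>CC(C)(C)OC(=O)[C@H:7]1[CH:6]=[N:1][NH:8][CH2:2]1`. What must happen, as drawn? C6-C7 forms and N8-C2 forms, and the product is a ring of five atoms with the ester group on C7.

Which of the two contacts did the forecaster put closer? The forecaster reasoned that the carbon end of partner A would be the better nucleophile and that the nitrogen end would be the poorer one. It reasoned that the strongest pull would therefore lie between C6 and C7. The distance C6-C7 was expected to be the tighter of the two at the saddle point, and the distance N8-C2 was expected to be still long there.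

How high would the climb be? The forecaster argued that partner A should be a very reactive species toward an alkene bearing an ester group, so the climb from the complex should be easy. It reasoned that leaving the weak attraction of the complex would add something to that climb.

And where on the path would the saddle point lie? The forecaster assumed that the ring closure would release a great deal of energy, so the saddle point should look like the starting pair. Both new contacts were expected to be long, and partner A was expected to be only slightly bent.

Now turn to the calculation, and begin with geometry. The reacting atoms form a ring of five atoms at the saddle point, with the ester carbonyl group s-cis to the reacting double bond of partner B. The optimised structure has C6-C7 at 2.39 Å at the transition state. The forecast of 2.20 Å for C6-C7 was 0.19 Å too short. What about the other contact? In the same structure you find N8-C2 at 2.28 Å. On the nitrogen side, the forecast of 2.48 Å for N8-C2 was 0.20 Å too long. For scale, the finished ring shows C6-C7 at 1.52 Å at the product end of the path and N8-C2 at 1.47 Å.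

How far have the bonds come? One convention is needed here: by bond order is meant the Wiberg bond order in the IAO basis, by charge the IAO charge, at B3LYP-D3(BJ)/def2-SVP. Counted that way, C6-C7 has covered 22% of the way to its product bond order at the transition state, and N8-C2 has covered 28% of the way to its product bond order. On average the two forming bonds stand at 25% of their change in bond order. As to the place of the saddle point on the path, the blind forecast that the transition state would be early holds: the saddle point is early.

What does it take to reach this geometry? A word on the energies comes in at this point: energies are given in electronic energy at ωB97M-V/def2-TZVP//B3LYP-D3(BJ)/def2-SVP in the gas phase, unless something else is named, and a barrier is counted from the complex of the two partners. Bending costs 10.8 kcal/mol of electronic energy to distort partner A into its transition-state shape at B3LYP-D3(BJ)/def2-SVP in the gas phase. The alkene needs 2.9 kcal/mol of electronic energy to distort partner B into its transition-state shape at B3LYP-D3(BJ)/def2-SVP in the gas phase. Against these stands an electronic interaction energy of -13.4 kcal/mol between the two distorted partners at the transition state at B3LYP-D3(BJ)/def2-SVP in the gas phase.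

How high is the climb itself? The computed profile shows a 9.6 kcal/mol barrier in electronic energy above the complex of the two partners at ωB97M-V/def2-TZVP//B3LYP-D3(BJ)/def2-SVP in the gas phase. The blind forecast of 11.0 kcal/mol for the barrier in electronic energy above the complex of the two partners at ωB97M-V/def2-TZVP//B3LYP-D3(BJ)/def2-SVP in the gas phase was 1.4 kcal/mol too high, which counts as a hit.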